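`CC[C:2](=[O:6])/[C:5](CC#N)=[C:3](/C)[O:8][C:4](C)=O>>CC/[C:2]([O:6][C:4](C)=O)=[C:5](\CC#N)[C:3](C)=[O:8]`

`CC[C:2](=[O:6])/[C:5](c1ccoc1)=[C:3](/C)[O:8][C:4](C)=O>>CC/[C:2]([O:6][C:4](C)=O)=[C:5](\c1ccoc1)[C:3](C)=[O:8]`

Taken from left to right as drawn, the one reaction is a 1,5-shift of an acyl group between the two oxygens of an enol ester of a 1,3-dicarbonyl compound and so is the other.

The reacting frame is common to both reactions: in the cyanomethyl member and in the 3-furyl member, the same atoms carry the same labels. On the left-hand side of each stands the carbon-carbon double bond C5-C3. C3 carries a methyl group and the oxygen O8, and O8 carries C4, the carbonyl carbon of an acetyl group. C5 is bonded to C2, the carbonyl carbon of a propanoyl group, whose carbonyl oxygen is O6. On the right-hand side of each, C4 is bonded to O6, C2 carries the ethyl group and O6, and C3 is a ketone carbon with its methyl group and O8.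

The new bond is O6-C4, and O8-C4 is lost. C2-C5 rises to a double bond, C5-C3 drops to a single bond, C3-O8 rises to a double bond, and O6-C2 drops to a single bond.

The one group that is changed is the substituent on C5. In the cyanomethyl member, a methylene carbon bearing a cyano group is bonded to C5; in the 3-furyl member, a carbon of the five-membered furan ring, which holds one oxygen, is bonded to C5. On both sides of both reactions the group stands on C5, an atom whose bonds change, and C5 is bonded to neither O6, O8 nor C4.

The same structures, those optimised in the gas phase, are used in both media; which member has the lower, that is the more negative, reaction energy is said only for differences above 1.0 kcal/mol; one definition serves both members: right-hand side less left-hand side, taken between the reactant and the product, each at its lowest located minimum; the reaction energies compared are electronic ones, from the single level B3LYP-D3(BJ)/def2-SVP.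

The cyanomethyl member has a reaction energy of 1.7 kcal/mol in the gas phase, the 3-furyl member one of 0.1 kcal/mol: the 3-furyl member is lower in reaction energy by 1.6 kcal/mol.

Taken in a conductor-like polarizable continuum model of toluene, the reaction energy is 1.6 kcal/mol in the cyanomethyl member's case and 0.1 kcal/mol in the 3-furyl member's: the 3-furyl member is lower in reaction energy by 1.5 kcal/mol.

The difference, the 3-furyl member's reaction energy less the cyanomethyl member's, is what a formal exchange would cost or give: the 3-furyl member's reaction forwards together with the cyanomethyl member's backwards.

On going from the gas phase to the conductor-like model of toluene the reaction energy of the cyanomethyl member shifts by -0.1 kcal/mol, the one of the 3-furyl member by 0.0 kcal/mol; the difference reads -1.6 kcal/mol in the gas phase and -1.5 kcal/mol in the conductor-like model of toluene and so changes by 0.1 kcal/mol.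

In this class, where 292 pairs of 222 reactions are counted, by size, reaction energies shift by 0.1 kcal/mol in the median and differences change by 0.2 kcal/mol; eight in ten differences change by no more than 0.4 kcal/mol; a lower member is named in the gas phase in 76 pairs; in the conductor-like model of toluene that member stays lower in 63, gives way in none, and the call is too close in 13; that count includes this pair.

If the pair is a new one of this class, the difference in the gas phase serves as the estimate in the conductor-like model of toluene, to within 0.4 kcal/mol eight times out of ten; the ranking is kept in 63 of 76 ranked pairs; for a single reaction energy the median shift, 0.1 kcal/mol, is not above the 0.2 kcal/mol by which a difference changes; the 0.4 kcal/mol reflects how the differences scatter, not how accurate the continuum model is.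

This pair: a change of 0.1 kcal/mol in the difference, within the 0.4 kcal/mol that covers eight pairs in ten; the ranking is the same both times: the 3-furyl member lies lower in the gas phase and in the conductor-like model of toluene.

How often such an estimate holds was counted on some computed cases of the class; for further cases it may hold less often.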